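`Br/[CH:2]=[CH:5]/[O:7][CH2:9][CH:3]=[CH2:6]`

Let us draw the ring of atoms in which the bonds change. Going round, we have C2, C5, O7, C9, C3 and C6, six atoms, and in the transition state they close up as a boat. The starting material is `Br/[CH:2]=[CH:5]/[O:7][CH2:9][CH:3]=[CH2:6]`, and the product is `Br[C@H:2]([CH2:6][CH:3]=[CH2:9])[CH:5]=[O:7]`. In the reactant, bromine sits on C2, and C2 is joined to C5 by a double bond. C5 carries O7, O7 carries the methylene C9, and C9 leads on to the vinyl pair C3 and C6.

Now we read off what must happen. C2-C6 forms. O7-C9 breaks. C5-O7 rises to a double bond, which gives the aldehyde of the product. C9-C3 rises to a double bond too. C2-C5 drops to a single bond, and C3-C6 drops to a single bond. The bromine stays on C2 throughout, and C2 ends as a stereocentre with four different neighbours.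

What do we want to know? Where on the path does the transition state lie? How high is it? And do the new carbon-carbon bond and the old carbon-oxygen bond change in one motion, or one after the other?

Two conventions go on the board, so that every number afterwards has a meaning. For the bonds, by bond order is meant the Wiberg bond order in the IAO basis. For the energies, what follows is electronic energy at B3LYP-D3(BJ)/def2-SVP in the gas phase wherever nothing else is named, with each barrier counted from the minimum at the reactant end of the path.

We begin at the reactant end and look across the ring at the two ends that must meet, and at the ether link opposite them. In the computed path, 2% into the stretch of the path in which the bonds change, the electronic energy at B3LYP-D3(BJ)/def2-SVP in the gas phase stands at 16.2 kcal/mol above the minimum at the reactant end of the path; C2-C6 is 2.75 Å long (bond order 0.03), O7-C9 is 1.51 Å long (0.85).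

Next we ask for the top of the profile. On the position, the transition state comes at 40% of the stretch of the path in which the bonds change. The calculation puts there a barrier of 29.2 kcal/mol in electronic energy above the minimum at the reactant end of the path at B3LYP-D3(BJ)/def2-SVP in the gas phase. On the same geometries, the second method gives a barrier of 35.4 kcal/mol in electronic energy above the minimum at the reactant end of the path at ωB97M-V/def2-TZVP//B3LYP-D3(BJ)/def2-SVP in the gas phase.

Now we step beyond the summit and look again at the same two contacts, the gap between C2 and C6 on one side of the ring and the gap between O7 and C9 on the other. Here, 51% into the stretch of the path in which the bonds change, the electronic energy at B3LYP-D3(BJ)/def2-SVP in the gas phase stands at 27.8 kcal/mol above the minimum at the reactant end of the path; C2-C6 is 2.33 Å long (bond order 0.40), O7-C9 is 2.12 Å long (0.23).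

That leaves our question of sequence, and for it we need a mark for each bond along the path. For the ether link, O7-C9 is half changed at 33% of the stretch of the path in which the bonds change. For the new carbon-carbon link, C2-C6 is half changed at 58% of that stretch. As for the sequence itself, along the path O7-C9 changes before C2-C6.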